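Hydrogen member: `C[SiH:4](C)[CH2:1][CH:7]=[O:5]>>C[SiH:4](C)[O:5][CH:7]=[CH2:1]`. Cyclobutyl member: `C[SiH:4](C)[CH2:1][C:7](C1CCC1)=[O:5]>>C[SiH:4](C)[O:5][C:7](C1CCC1)=[CH2:1]`.

Each of the two reactions drawn here, read from left to right, is a 1,3-shift of a silyl group from carbon to oxygen.

Same in both: a dimethylsilyl group, with Si4 carrying two methyl groups and one hydrogen, sits on the methylene carbon C1. C1 is bonded to the carbonyl carbon C7, and C7 is double-bonded to O5, which gives the chain Si4, C1, C7, O5 in both molecules. Si4-O5 forms and Si4-C1 breaks; C1-C7 rises to a double bond and C7-O5 drops to a single bond. Si4 keeps its two methyl groups and its hydrogen.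

The one change is the group on C7. In the hydrogen member that group is a plain hydrogen, and the reactant is an aldehyde. In the cyclobutyl member it is a cyclobutyl group, attached through one ring carbon, and the reactant is a ketone. That group is a saturated ring of four carbons. C7 is an end of neither the bond that forms nor the bond that breaks; it stands next to C1 and O5, the two atoms that exchange Si4. Each product is a silyl enol ether with a terminal methylene at C1, and C7 still carries its hydrogen in the hydrogen member and its ring in the cyclobutyl member.

Both members' barriers are counted from the reactant at its lowest located minimum; each structure is the one optimised at B3LYP-D3(BJ)/def2-SVP, whatever the level of its energy; a gap is called only where it is larger than 1.0 kcal/mol; the kind of energy and the medium stay the same throughout: electronic energy, in the gas phase.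

At B3LYP-D3(BJ)/def2-SVP, the hydrogen member has a barrier of 35.0 kcal/mol and the cyclobutyl member one of 34.3 kcal/mol, a gap of 0.7 kcal/mol: too close to call.

The barriers at B3LYP-D3(BJ)/def2-TZVP are 33.9 kcal/mol for the hydrogen member and 32.8 kcal/mol for the cyclobutyl member: the cyclobutyl member has the lower one, by 1.1 kcal/mol.

The barriers move by -1.1 kcal/mol for the hydrogen member and by -1.5 kcal/mol for the cyclobutyl member between B3LYP-D3(BJ)/def2-SVP and B3LYP-D3(BJ)/def2-TZVP; the gap between the two, counted as the cyclobutyl member's barrier less the hydrogen member's, changes from -0.7 kcal/mol to -1.1 kcal/mol, by 0.4 kcal/mol.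

Across 196 counted pairs of 185 reactions in this class, a gap moves by 0.4 kcal/mol in the median where a barrier moves by 1.6 kcal/mol (sizes alone), and by 0.7 kcal/mol or less in eight pairs of ten; the order that is called at B3LYP-D3(BJ)/def2-SVP, in 127 pairs, stands at B3LYP-D3(BJ)/def2-TZVP in 115, is turned round in none and is too close to call in 12; the count holds this pair too.

With a further pair of the class in view, carry the gap over from B3LYP-D3(BJ)/def2-SVP to B3LYP-D3(BJ)/def2-TZVP unchanged and allow 0.7 kcal/mol, which covers eight cases of ten; a barrier by itself moves by 1.6 kcal/mol in the median, at least twice as far as a gap (0.4 kcal/mol); these numbers leave aside how near either level comes to the truth.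

Worked on this pair: a move of 0.4 kcal/mol, within the 0.7 kcal/mol that eight of ten keep; too close to call at B3LYP-D3(BJ)/def2-SVP, the pair's order is called at B3LYP-D3(BJ)/def2-TZVP: the cyclobutyl member has the lower barrier.

How often such an estimate holds was counted on some computed cases of the class; for further cases it may hold less often.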